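Start with what the forecaster could see, and what was hidden. It saw the two drawn structures, the list of bonds that change, and the method that would be used. It saw no energy and no distance from the calculation. You are in the same position for the next few minutes, so look at the drawing with me.

The reactant is `C[C:2]1=[C:5](N)N[CH2:7][C:9]1=[O:6]`, a five-membered ring. C7 is a methylene group, bonded to the ring nitrogen on one side and to the carbonyl carbon C9 on the other. C5 carries the amino group and is double-bonded to C2, which carries the methyl group. The product is `C[C:2](=[C:9]=[O:6])[C@@:5]1(N)N[CH2:7]1`. What has to happen? C7-C9 breaks and C7-C5 forms. The ring nitrogen stays attached to both C7 and C5, so a three-membered ring closes. C5-C2 drops to a single bond, C9-C2 rises to a double bond, and C9 ends up with two double bonds, one to C2 and one to O6. The reacting atoms C7, C9, C2 and C5 form a ring of four atoms at the transition state.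

How did the forecast run from there? The forecaster reasoned that the conjugation from the amino group through to the carbonyl group would be given up. It reasoned that the product should lie well above the reactant in energy, because a three-membered ring and a cumulated carbonyl unit would both be costly. The forecaster argued, mistakenly, that a migrating methylene carbon would find nothing next to it to stabilise a bridged arrangement; in fact C7 is bonded to the ring nitrogen, whose lone pair can stabilise cationic or radical character on that carbon. The forecaster concluded that the barrier should be very high. It reasoned that a product so high in energy should give a transition state resembling the product. The forecaster pictured the forming bond as fairly short, and it expected the breaking bond to be stretched slightly beyond it.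

Now the geometry of the saddle point. For the forming bond the calculation gives a C7-C5 distance of 1.88 Å at the transition state, against a C7-C5 distance of 1.49 Å at the product end of the path. On this length, the blind forecast of 2.05 Å for C7-C5 at the transition state was 0.17 Å too long. For the breaking bond the calculation starts from a C7-C9 distance of 1.55 Å at the reactant end of the path and gives a C7-C9 distance of 2.33 Å at the transition state. On that length, the forecast of 2.15 Å for C7-C9 was 0.18 Å too short.

How high is the climb? A word on conventions: energies are given in electronic energy at ωB97M-V/def2-TZVP//B3LYP-D3(BJ)/def2-SVP in the gas phase, unless something else is named, and a barrier is counted from the minimum at the reactant end of the path. The calculation gives a 50.4 kcal/mol reaction energy in electronic energy between the minima at the two ends of the path at ωB97M-V/def2-TZVP//B3LYP-D3(BJ)/def2-SVP in the gas phase. For the step itself it gives a barrier of 81.6 kcal/mol in electronic energy above the minimum at the reactant end of the path at ωB97M-V/def2-TZVP//B3LYP-D3(BJ)/def2-SVP in the gas phase. On the barrier, the blind forecast of 60.0 kcal/mol for the barrier in electronic energy above the minimum at the reactant end of the path at ωB97M-V/def2-TZVP//B3LYP-D3(BJ)/def2-SVP in the gas phase was 21.6 kcal/mol too low.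

How far have the bonds come at that point? You need one more convention here: the charges are IAO charges and the bond orders are of Wiberg's kind, in the IAO basis, at B3LYP-D3(BJ)/def2-SVP. According to the calculation, C7-C5 stands at 48% of its change in bond order at the transition state, and C7-C9 stands at 74% of its change in bond order. On average, the two forming and breaking bonds have made 61% of their change in bond order on average. As for the position of the saddle point on the path, the blind forecast that the transition state would be late holds: the transition state is late.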